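What is "the barrier" of this step, when one saddle point can be quoted as several different numbers?

Start with what is drawn: `CCOC(=O)/[C:1]([CH:4]=[O:6])=[C:7](\C)[CH3:9]>>CCOC(=O)/[C:1](=[CH:4]/[OH:6])[C:7](C)=[CH2:9]`. C1 carries the ester group and the aldehyde carbon C4, which is double-bonded to O6. C1 is double-bonded to C7, and C7 bears two methyl groups. C9 is one of those methyl carbons, and H9 sits on it. Going across the arrow, H9-C9 breaks and H9-O6 forms. C7-C1 drops to a single bond, C9-C7 rises to a double bond, C1-C4 rises to a double bond and C4-O6 drops to a single bond.

As drawn, from left to right, this step is a [1,5] sigmatropic shift of hydrogen from a methyl group, cis to the carbonyl group, to the oxygen of an enone or enal, giving a dienol.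

From the structures one would expect a single concerted step. The forecaster reasoned that the hydrogen had to be carried across a long span while the framework flattened. The forecaster thought that the oxygen terminus would ease the climb a little. The forecaster argued that the ester group on C1 would help by polarizing the transition state. For the product, the forecaster reasoned that turning an aldehyde into its enol would cost energy. Conjugation with the new methylene and the ester should pay back part of that cost. The forecaster judged that losing the more substituted alkene would count against the product, and it concluded that the product should lie above the reactant.

Now to the calculation: what follows is electronic energy at ωB97M-V/def2-TZVP on geometries from B3LYP-D3(BJ)/def2-SVP in the gas phase, with each barrier counted from the reactant at its lowest located minimum, wherever nothing else is named. The step faces a 24.8 kcal/mol barrier above the reactant at its lowest located minimum, in electronic energy at ωB97M-V/def2-TZVP//B3LYP-D3(BJ)/def2-SVP in the gas phase. The blind forecast of 34.0 kcal/mol for the barrier in electronic energy above the reactant at its lowest located minimum at ωB97M-V/def2-TZVP//B3LYP-D3(BJ)/def2-SVP in the gas phase proved 9.2 kcal/mol too high.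

That figure is only the first kind of energy. Counting vibration at its zero point, the step has a 22.4 kcal/mol barrier above the reactant at its lowest located minimum, in electronic energy with zero-point energy at ωB97M-V/def2-TZVP//B3LYP-D3(BJ)/def2-SVP in the gas phase.

The enthalpy of activation is the enthalpy difference between the saddle point and the reactant, which adds thermal energy and a pressure-volume term to the electronic and zero-point energy. On that measure the step has a 21.7 kcal/mol barrier above the reactant at its lowest located minimum, in enthalpy at ωB97M-V/def2-TZVP//B3LYP-D3(BJ)/def2-SVP in the gas phase.

Next comes a 23.5 kcal/mol barrier above the reactant at its lowest located minimum, in free energy (harmonic, 1 atm) at ωB97M-V/def2-TZVP//B3LYP-D3(BJ)/def2-SVP in the gas phase. Treating the low modes separately yields a 23.2 kcal/mol barrier above the reactant at its lowest located minimum, in free energy (low modes after Grimme, 1 atm) at ωB97M-V/def2-TZVP//B3LYP-D3(BJ)/def2-SVP in the gas phase. Turning to the standard state, the calculation has a 23.5 kcal/mol barrier above the reactant at its lowest located minimum, in free energy (harmonic, 1 M) at ωB97M-V/def2-TZVP//B3LYP-D3(BJ)/def2-SVP in the gas phase. Its counterpart for the low modes is a 23.2 kcal/mol barrier above the reactant at its lowest located minimum, in free energy (low modes after Grimme, 1 M) at ωB97M-V/def2-TZVP//B3LYP-D3(BJ)/def2-SVP in the gas phase.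

From where is all this counted? The minimum at the reactant end of the path is a starting point of its own, and from there the step has a 24.8 kcal/mol barrier above the minimum at the reactant end of the path, in electronic energy at ωB97M-V/def2-TZVP//B3LYP-D3(BJ)/def2-SVP in the gas phase.

Where does the step lead? The geometry level has a reaction energy that comes to 5.4 kcal/mol between the minima at the two ends of the path, in electronic energy at B3LYP-D3(BJ)/def2-SVP in the gas phase. The step has a reaction energy that comes to 4.0 kcal/mol between the minima at the two ends of the path, in electronic energy at ωB97M-V/def2-TZVP//B3LYP-D3(BJ)/def2-SVP in the gas phase. The calculation also has a reaction energy that comes to 4.0 kcal/mol between the reactant and the product, each at its lowest located minimum, in electronic energy at ωB97M-V/def2-TZVP//B3LYP-D3(BJ)/def2-SVP in the gas phase. The blind forecast of 8.0 kcal/mol for the reaction energy in electronic energy between the reactant and the product, each at its lowest located minimum at ωB97M-V/def2-TZVP//B3LYP-D3(BJ)/def2-SVP in the gas phase proved 4.0 kcal/mol too high.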